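Notes to self on the diazoalkane plus alkyne step, `C[CH:7]=[N+:6]=[N-:5].COC(=O)[C:1]#[C:3]C(F)(F)F>>COC(=O)[C:1]1=[C:3](C(F)(F)F)[N:5]=[N:6][C@@H:7]1C`. Start with what sits where. In `C[CH:7]=[N+:6]=[N-:5]` the carbon C7 carries a methyl group and one hydrogen and is double-bonded to N6, which bears the formal positive charge; the terminal N5 bears the formal negative charge. In `COC(=O)[C:1]#[C:3]C(F)(F)F` the triple bond C1-C3 has a methyl ester group on C1 and a trifluoromethyl group on C3. Both alkyne carbons are substituted, each with a different group, and the two ends of the three-atom unit differ too.

What has to happen to reach `COC(=O)[C:1]1=[C:3](C(F)(F)F)[N:5]=[N:6][C@@H:7]1C`? Two bonds form: C7-C1 is a new bond and N5-C3 is a new bond. So the carbon end of the diazo compound joins the ester-bearing carbon, and the nitrogen end joins the carbon with the trifluoromethyl group. C7-N6 drops to a single bond. The alkyne carbons stay linked in the product, with C1-C3 dropping from a triple to a double bond, and keep their substituents. C7 becomes a stereocentre with methyl and hydrogen on it. At the saddle point the reacting atoms C1, C3, N5, N6 and C7 form a ring of five atoms.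

The geometries of the saddle point and of the minima on both sides come from B3LYP-D3(BJ)/def2-SVP; every other level here is a single point on those structures. On conventions: energies are given in electronic energy at B3LYP-D3(BJ)/def2-SVP in the gas phase, unless something else is named, and a barrier is counted from the separated molecules.

Questions to carry along: how high is the barrier at the geometry's own level, and by how much does the number differ once another level is put on the same structures?

Shifts before absolute values, and the variant with the same basis set opens the list: in electronic energy in the gas phase, the change from B3LYP-D3(BJ)/def2-SVP to B3LYP/def2-SVP//B3LYP-D3(BJ)/def2-SVP raises the barrier, counted from the separated molecules, by 7.3 kcal/mol. Next, with the other basis set, in electronic energy in the gas phase, the change from B3LYP-D3(BJ)/def2-SVP to M06-2X/def2-TZVP//B3LYP-D3(BJ)/def2-SVP raises the barrier, counted from the separated molecules, by 4.0 kcal/mol. For the remaining level, in electronic energy in the gas phase, the change from B3LYP-D3(BJ)/def2-SVP to ωB97M-V/def2-TZVP//B3LYP-D3(BJ)/def2-SVP raises the barrier, counted from the separated molecules, by 3.0 kcal/mol.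

Now the barriers themselves, same order of levels. The reference point of the shifts is a 1.2 kcal/mol barrier in electronic energy above the separated molecules at B3LYP-D3(BJ)/def2-SVP in the gas phase. Then the single points yield an 8.5 kcal/mol barrier in electronic energy above the separated molecules at B3LYP/def2-SVP//B3LYP-D3(BJ)/def2-SVP in the gas phase. After that comes a 5.2 kcal/mol barrier in electronic energy above the separated molecules at M06-2X/def2-TZVP//B3LYP-D3(BJ)/def2-SVP in the gas phase. The list closes with a 4.1 kcal/mol barrier in electronic energy above the separated molecules at ωB97M-V/def2-TZVP//B3LYP-D3(BJ)/def2-SVP in the gas phase.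

What about the reaction energy? The calculation gives a -62.9 kcal/mol reaction energy in electronic energy between the separate, relaxed molecules of the two sides at B3LYP-D3(BJ)/def2-SVP in the gas phase. The single points then supply a -55.1 kcal/mol reaction energy in electronic energy between the separate, relaxed molecules of the two sides at B3LYP/def2-SVP//B3LYP-D3(BJ)/def2-SVP in the gas phase. Next stands a -61.3 kcal/mol reaction energy in electronic energy between the separate, relaxed molecules of the two sides at M06-2X/def2-TZVP//B3LYP-D3(BJ)/def2-SVP in the gas phase. The remaining entry is a -65.8 kcal/mol reaction energy in electronic energy between the separate, relaxed molecules of the two sides at ωB97M-V/def2-TZVP//B3LYP-D3(BJ)/def2-SVP in the gas phase.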